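`CC[N:2]=[N+:3]=[N-:8].c1cncc(C[C:1]#[CH:9])c1>>CC[n:2]1[n:3][n:8][cH:9][c:1]1Cc1cccnc1`

`CC[N:2]=[N+:3]=[N-:8].FC(F)(F)C[C:1]#[CH:9]>>CC[n:2]1[n:3][n:8][cH:9][c:1]1CC(F)(F)F`

The pair shown is made of two reactions of a single class: each time, from left to right as drawn, a 1,3-dipolar cycloaddition of an azide to an alkyne.

The single change between the two structures is one group: a 3-pyridyl ring in the 3-pyridyl member, a trifluoromethyl group in the trifluoromethyl member. In each member the left-hand side holds two molecules. One is the same in both, an azide whose chain of nitrogen atoms N2, N3 and N8 carries an ethyl group on N2. The other is a terminal alkyne, with C9 at the end of the triple bond and C1 at its inner end; C1 bears a methylene carbon, and that carbon bears the changed group. The right-hand side holds a single molecule, a triazole, whose five-membered ring runs N2, N3, N8, C9, C1. Two bonds form, in both members alike: N2-C1 and N8-C9. No link between two atoms is gone. C1-C9, drawn triple on the left-hand side, and N3-N8, drawn double there, stand as ring bonds on the right-hand side. The changed group sits on the methylene carbon on both sides, further off from the atoms whose bonds change: one carbon lies between it and C1.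

Gas phase and electronic energy are common to the four reaction energies; at neither level is a structure relaxed again: reactants and products stand as optimised at B3LYP-D3(BJ)/def2-SVP; one definition serves both members: right-hand side less left-hand side, taken between the separate, relaxed molecules of the two sides; a difference of 1.0 kcal/mol or less is too close to call; above that, the lower reaction energy is the more negative or less positive one.

The 3-pyridyl member's reaction energy at B3LYP-D3(BJ)/def2-SVP amounts to -78.2 kcal/mol, the trifluoromethyl member's to -76.8 kcal/mol, so that the 3-pyridyl member lies 1.4 kcal/mol lower.

The 3-pyridyl member has a reaction energy of -69.8 kcal/mol at B3LYP-D3(BJ)/def2-TZVP, the trifluoromethyl member one of -67.7 kcal/mol: the 3-pyridyl member is lower in reaction energy by 2.1 kcal/mol.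

The difference, the trifluoromethyl member's reaction energy less the 3-pyridyl member's, is what a formal exchange would cost or give: the trifluoromethyl member's reaction forwards together with the 3-pyridyl member's backwards.

As the level changes, the 3-pyridyl member's reaction energy shifts by +8.4 kcal/mol, the trifluoromethyl member's by +9.1 kcal/mol; with its sign, the difference is +1.4 kcal/mol before and +2.1 kcal/mol after the change, 0.7 kcal/mol apart.

Within the class (697 counted pairs from 504 reactions), by size, reaction energies shift by 8.3 kcal/mol in the median and differences change by 0.5 kcal/mol; eight in ten differences change by no more than 0.9 kcal/mol; of 438 pairs with a lower member at B3LYP-D3(BJ)/def2-SVP, that member is still the lower at B3LYP-D3(BJ)/def2-TZVP in 390, the other one in none, and the call is too close in 48; this pair is one of the pairs counted for the class.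

On a further pair from this class, the difference at B3LYP-D3(BJ)/def2-SVP serves as the estimate at B3LYP-D3(BJ)/def2-TZVP, to within 0.9 kcal/mol eight times out of ten; the ranking is kept in 390 of 438 ranked pairs; for a single reaction energy the median shift is 8.3 kcal/mol: at least twice a difference's 0.5 kcal/mol; agreement between the two settings is counted; the accuracy of either level is a separate matter.

This pair's own difference changes by 0.7 kcal/mol between the two settings, within the rule's 0.9 kcal/mol; at B3LYP-D3(BJ)/def2-SVP as at B3LYP-D3(BJ)/def2-TZVP, the lower reaction energy belongs to the 3-pyridyl member.

How often such an estimate holds was counted on some computed cases of the class; for further cases it may hold less often.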